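Student: If a paper quotes a barrier for this amino-group shift, how high is it at each level that was tried?

Let us look at the bonds before any energy. In `[H]/[O+]=[CH:8]\[C:9](=[CH2:6])[N:4]([CH2-:5])[NH2:2]` the amino nitrogen N2 is attached to N4, and N4 also carries the anionic methylene C5 and the carbon C9. C9 bears the methylene C6 and the carbon C8, which is doubly bonded to a protonated oxygen. To reach `O[CH:8]([C:9](=[CH2:6])[N:4]=[CH2:5])[NH2:2]`, C8-N2 forms and N2-N4 breaks, so the amino group passes from nitrogen to carbon in the same step. C5-N4 rises to a double bond, and the formal charges on C5 and on oxygen vanish as drawn. The oxygen ends as a hydroxyl group on C8, next to the newly arrived amino group.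

What does it cost to loosen the amino group from N4 while it reaches for C8? And what does each level make of the saddle point? A word on conventions comes before any number: energies are given in electronic energy at B3LYP-D3(BJ)/def2-SVP in the gas phase, unless something else is named, and a barrier is counted from the minimum at the reactant end of the path. The geometries come from that level alone, and the other two levels are single points on them.

For the climb to the saddle point the calculation finds a barrier of 28.0 kcal/mol in electronic energy above the minimum at the reactant end of the path at B3LYP-D3(BJ)/def2-SVP in the gas phase. The product minimum lies at a reaction energy of -70.7 kcal/mol in electronic energy between the minima at the two ends of the path at B3LYP-D3(BJ)/def2-SVP in the gas phase.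

Now the second level in turn. Here the same step has a barrier of 28.2 kcal/mol in electronic energy above the minimum at the reactant end of the path at M06-2X/def2-TZVP//B3LYP-D3(BJ)/def2-SVP in the gas phase. Against the geometry's own level, in electronic energy in the gas phase, the change from B3LYP-D3(BJ)/def2-SVP to M06-2X/def2-TZVP//B3LYP-D3(BJ)/def2-SVP moves the barrier, counted from the minimum at the reactant end of the path, by 0.1 kcal/mol, which counts as about the same. For the two ends of the path this level yields a reaction energy of -78.3 kcal/mol in electronic energy between the minima at the two ends of the path at M06-2X/def2-TZVP//B3LYP-D3(BJ)/def2-SVP in the gas phase.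

Then the third level. The single points give a barrier of 24.0 kcal/mol in electronic energy above the minimum at the reactant end of the path at ωB97M-V/def2-TZVP//B3LYP-D3(BJ)/def2-SVP in the gas phase, beside a reaction energy of -81.8 kcal/mol in electronic energy between the minima at the two ends of the path at ωB97M-V/def2-TZVP//B3LYP-D3(BJ)/def2-SVP in the gas phase. As for the shift, in electronic energy in the gas phase, the change from B3LYP-D3(BJ)/def2-SVP to ωB97M-V/def2-TZVP//B3LYP-D3(BJ)/def2-SVP lowers the barrier, counted from the minimum at the reactant end of the path, by 4.0 kcal/mol.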